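`C[C:2](c1ccccc1)=[N+:9]=[N-:3].[CH:1]#[CH:5]>>C[C@:2]1(c2ccccc2)[N:9]=[N:3][CH:5]=[CH:1]1`

`CC(=O)[C:2](C)=[N+:9]=[N-:3].[CH:1]#[CH:5]>>CC(=O)[C@@:2]1(C)[N:9]=[N:3][CH:5]=[CH:1]1`

Taken from left to right as drawn, the one reaction is a 1,3-dipolar cycloaddition of a diazo compound to an alkyne and so is the other.

The single change between the two structures is the group on C2: a phenyl group in the phenyl member, an acetyl group in the acetyl member. On the left-hand side of each reaction stand two molecules. One is the diazo compound, in which C2 carries a methyl group and the varied group and is joined by a double bond to N9, and N9 is joined in turn to the terminal nitrogen N3; N9 bears a positive formal charge and N3 a negative one. The other is the alkyne, with its triple bond C1-C5. On the right-hand side stands one molecule, a ring of five atoms running C2, N9, N3, C5, C1. Two bonds are new there: C2-C1 forms and N3-C5 forms. C2-N9 drops to a single bond, C1-C5 drops to a double bond, and the formal charges on N9 and N3 are gone. The varied group sits directly on C2 on both sides, on an atom whose bonds change. In the phenyl member a ring carbon of the group is the atom bonded to C2; in the acetyl member it is the carbonyl carbon, and the carbonyl oxygen lies two bonds from C2.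

Lower means further towards the negative; at 1.0 kcal/mol or less apart, two reaction energies are too close to call; the level B3LYP-D3(BJ)/def2-SVP and electronic energy are common to the four reaction energies; either member's reaction energy is a difference between the separate, relaxed molecules of the two sides: right-hand side less left-hand side; the structures of reactants and products were optimised once, in the gas phase, and both media use them. The phenyl member's reaction energy in the gas phase amounts to -49.6 kcal/mol, the acetyl member's to -47.0 kcal/mol; the difference comes to 2.6 kcal/mol, and the lower value belongs to the phenyl member. In a conductor-like polarizable continuum model of toluene the phenyl member shows a reaction energy of -49.5 kcal/mol, the acetyl member one of -46.5 kcal/mol: the phenyl member is lower in reaction energy by 3.0 kcal/mol. The difference, the acetyl member's reaction energy less the phenyl member's, is what a formal exchange would cost or give: the acetyl member's reaction forwards together with the phenyl member's backwards. Between the gas phase and the conductor-like model of toluene the shifts in reaction energy are +0.1 kcal/mol for the phenyl member, +0.5 kcal/mol for the acetyl member; with its sign, the difference is +2.6 kcal/mol before and +3.0 kcal/mol after the change, 0.4 kcal/mol apart. In this class, where 329 pairs of 315 reactions are counted, by size, reaction energies shift by 0.5 kcal/mol in the median and differences change by 0.3 kcal/mol; eight in ten differences change by no more than 0.8 kcal/mol; for the 261 pairs that can be ranked in the gas phase, the ranking in the conductor-like model of toluene is the same in 241, reversed in none and too close to call in 20; this pair was itself counted. Given a further pair from this class, the difference in the conductor-like model of toluene can be put equal to the one in the gas phase, a rule that is off by 0.8 kcal/mol or less eight times out of ten; of the 261 ranked pairs the ranking survives in 241; single reaction energies are shifted more, but less than twice as much: 0.5 kcal/mol against 0.3 kcal/mol in the median; what is measured is the change of medium, not the error of the continuum model. This pair: a change of 0.4 kcal/mol in the difference, within the 0.8 kcal/mol that covers eight pairs in ten; the phenyl member stays the lower member, in the gas phase and in the conductor-like model of toluene.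

How often such an estimate holds was counted on some computed cases of the class; for further cases it may hold less often.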